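`N#C[C:4]([CH:2]=[CH2:9])=[CH2:8].C[C:5](c1ccccc1)=[S:7]>>C[C@:5]1(c2ccccc2)[CH2:8][C:4](C#N)=[CH:2][CH2:9][S:7]1`

`CO[C:4]([CH:2]=[CH2:9])=[CH2:8].C[C:5](c1ccccc1)=[S:7]>>CO[C:4]1=[CH:2][CH2:9][S:7][C@:5](C)(c2ccccc2)[CH2:8]1`

As drawn, from left to right, either reaction is a hetero-Diels-Alder reaction of a diene with a thiocarbonyl compound.

One change separates the two drawings: C4 of the diene carries a cyano group in the cyano member and a methoxy group in the methoxy member. Everything else is identical. The diene chain runs C8, C4, C2, C9, with double bonds C8-C4 and C2-C9; C8 and C9 are unsubstituted methylene ends, and C4 and C2 are the inner carbons. The partner is the same molecule in both members, a thiocarbonyl compound: C5 carries a methyl group and a phenyl ring and is double-bonded to S7.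

Bonds, the same for both members: C8-C5 forms and C9-S7 forms. The methylene end C8 goes to the thiocarbonyl carbon, and the methylene end C9 goes to the sulfur. Nothing breaks outright. C5-S7 drops to a single bond, C8-C4 drops to a single bond, C2-C9 drops to a single bond, and C4-C2 rises to a double bond.

Where the changed group sits: on C4, which gets no new partner atom of its own but stands next to C8, one end of a new bond.

Each product is a six-membered ring of five carbons and one sulfur, running S7, C5, C8, C4, C2, C9 and back to S7. C5 keeps its methyl group and phenyl ring as a ring carbon. The ring double bond is C4-C2, so the cyano or methoxy group ends up on an alkene carbon of the ring.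

Every barrier below is an electronic energy in the gas phase; no structure is optimised anew for either level: the geometries are those of B3LYP-D3(BJ)/def2-SVP; for either member a barrier is the height above the separated molecules; at 1.0 kcal/mol or less a gap counts as too close to call.

The cyano member's barrier stands at 12.3 kcal/mol and the methoxy member's at 10.6 kcal/mol at M06-2X/def2-TZVP; between the two lies a gap of 1.7 kcal/mol, the methoxy member being the lower.

At ωB97M-V/def2-TZVP, the cyano member has a barrier of 12.9 kcal/mol and the methoxy member one of 11.1 kcal/mol; the methoxy member's is the lower by 1.8 kcal/mol.

From M06-2X/def2-TZVP to ωB97M-V/def2-TZVP the cyano member's barrier moves by +0.6 kcal/mol and the methoxy member's by +0.5 kcal/mol: the gap (the methoxy member's barrier less the cyano member's) goes from -1.7 kcal/mol to -1.8 kcal/mol and so moves by 0.1 kcal/mol.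

For the 99 pairs counted in this class, which 135 reactions make up, a barrier's move has a median size of 0.7 kcal/mol, a gap's move one of 0.2 kcal/mol, and eight of ten gaps move by no more than 0.3 kcal/mol; taken over the 68 pairs whose gap is called at M06-2X/def2-TZVP: the same order at ωB97M-V/def2-TZVP in 63, the other order in none, too close to call in 5; this pair is one of those counted.

Where a further pair of the class comes in, the gap at ωB97M-V/def2-TZVP is usually found within 0.3 kcal/mol of the gap at M06-2X/def2-TZVP; a barrier by itself moves by 0.7 kcal/mol in the median, at least twice as far as a gap (0.2 kcal/mol); what is counted is what the change of level does to a pair's gap, not the error of either level.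

Worked on this pair: a move of 0.1 kcal/mol, within the allowance of 0.3 kcal/mol; the order of the two holds, with the methoxy member the lower at M06-2X/def2-TZVP as at ωB97M-V/def2-TZVP.

How often such an estimate holds was counted on some computed cases of the class; for further cases it may hold less often.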